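`CS(=O)(=O)[N:7]=[N+:5]=[N-:4].COC(OC)[C:6]#[CH:3]`

Question: what does changing the group on C6 from dimethoxymethyl to 4-bromophenyl do to the barrier of this ring closure, and what differs at the transition state?

Answer: the two reactions as drawn are `CS(=O)(=O)[N:7]=[N+:5]=[N-:4].COC(OC)[C:6]#[CH:3]>>COC(OC)[c:6]1[n:7](S(C)(=O)=O)[n:5][n:4][cH:3]1` and `CS(=O)(=O)[N:7]=[N+:5]=[N-:4].Brc1ccc([C:6]#[CH:3])cc1>>CS(=O)(=O)[n:7]1[n:5][n:4][cH:3][c:6]1-c1ccc(Br)cc1`. The azide carries a methanesulfonyl group on N7, and N4 is its free terminal nitrogen. The alkyne carries hydrogen on C3 and the varied group on C6. The two new bonds are N7-C6 and N4-C3, and they close a five-membered ring in the same step. The one change therefore sits directly on an atom that gains a bond, and in the product that atom is the ring neighbour of the nitrogen bearing the methanesulfonyl group.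

From the structures one would expect the group on C6 to matter through the filled pi orbital of the alkyne. The forecaster reasoned that the sulfonyl group would make the azide strongly electron-poor. It reasoned that the filled alkyne orbital would donate into the empty azide orbital. The forecaster expected the conjugated 4-bromophenyl group to raise that filled level. The forecaster judged that the dimethoxymethyl group would withdraw through its oxygens and lower that level. The forecaster concluded that the 4-bromophenyl member would have the lower barrier, and it guessed a value for the gap.

Energies are given in electronic energy at ωB97M-V/def2-TZVP//B3LYP-D3(BJ)/def2-SVP in the gas phase and a barrier is counted from the separated molecules, unless something else is named. The blind forecast that the 4-bromophenyl member would have the lower barrier does not hold: the barrier in electronic energy above the separated molecules at ωB97M-V/def2-TZVP//B3LYP-D3(BJ)/def2-SVP in the gas phase for the dimethoxymethyl member, 16.7 kcal/mol, is lower than that for the 4-bromophenyl member, 20.3 kcal/mol. Turning to the gap, the blind forecast of 2.0 kcal/mol for the gap by which the 4-bromophenyl member would lie below the other, both barriers taken in electronic energy above the separated molecules at ωB97M-V/def2-TZVP//B3LYP-D3(BJ)/def2-SVP in the gas phase, came out 5.6 kcal/mol too large. With the group on C6 changed from dimethoxymethyl to 4-bromophenyl, the barrier in electronic energy above the separated molecules at ωB97M-V/def2-TZVP//B3LYP-D3(BJ)/def2-SVP in the gas phase of the 4-bromophenyl member lies 3.6 kcal/mol above that of the dimethoxymethyl member.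

Next come the two transition states. The charges are IAO charges and the bond orders are of Wiberg's kind, in the IAO basis, at B3LYP-D3(BJ)/def2-SVP. The varied group stands on C6. The bond to ask about next is the new one at that atom, N7-C6. In the optimised structures, N7-C6 at the transition state of the dimethoxymethyl member, 2.20 Å, is shorter than that bond at the transition state of the 4-bromophenyl member, 2.31 Å. The other new bond is N4-C3, at the carbon bearing hydrogen. There, N4-C3 at the transition state of the dimethoxymethyl member, 2.14 Å, is longer than that bond at the transition state of the 4-bromophenyl member, 2.03 Å.

Taking each member alone, N4-C3 at the transition state of the dimethoxymethyl member, 2.14 Å, is shorter than N7-C6, 2.20 Å. As for progress in that structure, at the transition state of the dimethoxymethyl member, N4-C3 and N7-C6 are about equally far along. In the other member, N4-C3 at the transition state of the 4-bromophenyl member, 2.03 Å, is shorter than N7-C6, 2.31 Å. The transition state is early in both members.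

On the atom that carries the group, the charge on C6 at the transition state of the dimethoxymethyl member, -0.01 e, is more negative than that at the transition state of the 4-bromophenyl member, 0.02 e. The two members are about the same in the charge on N7, the charge on N4 and the charge on C3, all at the transition state. Computed for the whole step, the reaction energy in electronic energy between the separate, relaxed molecules of the two sides at ωB97M-V/def2-TZVP//B3LYP-D3(BJ)/def2-SVP in the gas phase for the dimethoxymethyl member, -68.2 kcal/mol, is lower than that for the 4-bromophenyl member, -63.4 kcal/mol. For comparison, the barrier in electronic energy above the separated molecules at B3LYP-D3(BJ)/def2-SVP in the gas phase for the dimethoxymethyl member, 8.1 kcal/mol, is lower than that for the 4-bromophenyl member, 12.3 kcal/mol.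

Which distance at the transition state goes with the lower barrier in this pair? In this pair the lower barrier in electronic energy above the separated molecules at ωB97M-V/def2-TZVP//B3LYP-D3(BJ)/def2-SVP in the gas phase goes with the longer N4-C3 distance at the transition state.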